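Student: Here is the step: `[nH]1[c:4]2c(C(C[C@H](c3ccccc3Cl)[CH2:8]2)=O)c(c1C(=O)OCC)C.c1ccc2C(=O)[N:7]([O:2])C(=O)c2c1>>c1(ccccc1Cl)[C@H]1CC(c2[c:4]([CH:8]1)[nH]c(C(=O)OCC)c2C)=O.c1ccc2C([N:7](C(c2c1)=O)[OH:2])=O`. How high is its barrier, and how long are C8-H8 and H8-O2 in the transition state?

Tutor: The forecaster thought that O2 of the radical would take H8 from the ring carbon C8. The forecaster was shown the structures, the bonds that change, the method and what was asked, but no number. The reaction is a hydrogen atom transfer to the phthalimide N-oxyl radical. In the drawn products, the former H8 sits on O2 and C8 is a carbon radical.

So what did the forecaster make of that carbon radical? It reasoned that the radical would be delocalised through C4 into the electron-rich ring, with the ring nitrogen helping. The forecaster judged that the C8-H8 bond should be somewhat weaker than the oxygen-hydrogen bond formed at O2. Polar charge transfer from the ring to the electrophilic oxygen radical should lower the barrier further. Against this, the forecaster argued that the stabilised oxyl radical would be intrinsically sluggish, and that the transfer would need reorganisation at both ends. Weighing these arguments, the forecaster guessed one figure for the electronic barrier.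

The geometry came next. The forecaster pictured a nearly central transition state, a little early. From that picture it inferred one length for C8-H8 and one for H8-O2.

Now we can turn to the calculation. A neural network potential named OrbMol v2 supplied the energies and structures. The potential approximates ωB97M-V/def2-TZVPD. A small network taught on like steps at the potential's target DFT level adjusted the electronic energies and left the geometries unchanged. Energies are gas-phase electronic energy, counted from the two partners' complex.

The energy balance of the step is an energy of reaction of 5.1 kcal/mol from start to end of the path, where the products stay together as one complex. The step runs uphill between these complexes, so the guess that C8-H8 would be weaker than the new oxygen-hydrogen bond is not borne out at this level. How high, then, is the climb? The step has a barrier of 20.2 kcal/mol. The blind forecast of 11.0 kcal/mol for the barrier turned out 9.2 kcal/mol too low. The barrier counts from one arrangement and conformer of the partners, and a lower one may exist.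

Let us look at the structures around the moving hydrogen, beginning on the ring side, where the calculation finds C4-C8 measuring 1.49 Å at the path's start, C4-C8 at 1.44 Å at the transition state and C4-C8 at 1.37 Å in the path's last minimum. On the radical side, the computed structures show N7-O2 of length 1.25 Å at the path's reactant end, N7-O2 at 1.32 Å in the transition state and N7-O2 at 1.36 Å at the product end.

That leaves the two bonds you asked about. For the bond that breaks, the optimised structures have C8-H8 at 1.09 Å at the reactant end and C8-H8 at 1.31 Å in the transition structure. The forecast of 1.28 Å for C8-H8 turned out 0.03 Å too short. For the bond that forms, the computed values are H8-O2 at 0.98 Å in the path's last minimum and H8-O2 at 1.24 Å at the transition state. The forecast of 1.23 Å for H8-O2 turned out 0.01 Å too short. The electronic energies hold no zero-point energy, and a hydrogen moves in this step.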